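`COC[C:5]([N:9](C)[CH2:6][CH:3]=[CH2:4])=[CH2:7]>>COC/[C:5](=[N:9]\C)[CH2:7][CH2:4][CH:3]=[CH2:6]`

`C[N:9]([CH2:6][CH:3]=[CH2:4])[C:5](c1ccccn1)=[CH2:7]>>C/[N:9]=[C:5](\c1ccccn1)[CH2:7][CH2:4][CH:3]=[CH2:6]`

Taken from left to right as drawn, the one reaction is a Claisen-type [3,3]-sigmatropic rearrangement of an allyl vinyl or allyl aryl ether, sulfide or amine and so is the other.

Both reactions share the same reacting atoms and the same bond changes, and the group on C5 is what separates them. On the left-hand side, the methoxymethyl member and the 2-pyridyl member each have a tertiary amine: N9 carries a methyl group, the allyl group C6-C3-C4 and the vinyl unit C5-C7. On the right-hand side, each has an imine in which the allyl group has left N9 and now stands on C7, bonded through C4. C7-C4 is the new bond of the right-hand side, and N9-C6 is gone. C5-N9 rises to a double bond, and C6-C3 rises to a double bond. C7-C5 drops to a single bond, and C3-C4 drops to a single bond. The changed group sits directly on C5, an atom whose bonds change, on both sides of each reaction. In the methoxymethyl member it is joined to C5 through its methylene carbon, which carries the oxygen and its methyl group. In the 2-pyridyl member it is joined to C5 through the ring carbon next to the ring nitrogen.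

Reactants and products keep the structures optimised at B3LYP-D3(BJ)/def2-SVP, at whichever level their energy is computed; right-hand side less left-hand side, taken between the reactant and the product, each at its lowest located minimum: that is either member's reaction energy; lower means further towards the negative; at 1.0 kcal/mol or less apart, two reaction energies are too close to call; the reaction energies compared are electronic ones, for the gas phase.

At B3LYP/def2-SVP the methoxymethyl member shows a reaction energy of -6.6 kcal/mol, the 2-pyridyl member one of -4.8 kcal/mol; the methoxymethyl member's reaction energy is the lower of the two, by 1.8 kcal/mol.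

At B3LYP-D3(BJ)/def2-SVP the reaction energy of the methoxymethyl member is -5.1 kcal/mol and that of the 2-pyridyl member -5.2 kcal/mol; neither is named as the lower, since 0.1 kcal/mol is too close to call.

Subtracting the methoxymethyl member's reaction energy from the 2-pyridyl member's gives the energy of a formal exchange: the 2-pyridyl member's reaction forwards, the methoxymethyl member's backwards.

Putting B3LYP-D3(BJ)/def2-SVP in place of B3LYP/def2-SVP shifts the methoxymethyl member's reaction energy by +1.5 kcal/mol and the 2-pyridyl member's by -0.4 kcal/mol; the difference reads +1.8 kcal/mol at B3LYP/def2-SVP and -0.1 kcal/mol at B3LYP-D3(BJ)/def2-SVP and so changes by 1.9 kcal/mol.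

In this class, where 1,479 pairs of 1,517 reactions are counted, a pair's difference changes by a median of 0.7 kcal/mol, against 1.5 kcal/mol for a reaction energy alone, both as sizes; in eight pairs out of ten the change is 1.5 kcal/mol or less; 1,088 pairs can be ranked at B3LYP/def2-SVP, and at B3LYP-D3(BJ)/def2-SVP the ranking is unchanged in 931, reversed in 5 and lost, as too close, in 152; that count includes this pair.

If the pair is a new one of this class, take the difference at B3LYP-D3(BJ)/def2-SVP to be its value at B3LYP/def2-SVP: within 1.5 kcal/mol of that value eight times out of ten; the ranking is kept in 931 of 1,088 ranked pairs; for a single reaction energy the median shift is 1.5 kcal/mol, two times the difference's 0.7 kcal/mol or more; what is measured is the change of level, not the error of either level.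

The rule, applied to this pair, misses by 1.9 kcal/mol, outside the 1.5 kcal/mol allowed; the ranking that can be given at B3LYP/def2-SVP, with the methoxymethyl member lower, is too close to call at B3LYP-D3(BJ)/def2-SVP.

How often such an estimate holds was counted on some computed cases of the class; for further cases it may hold less often.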